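`[CH3:4][OH:5].COC[C:2](c1ccc(C(F)(F)F)cc1)=[O:1]>>[CH2:4]=[O:5].COC[C@@H:2](c1ccc(C(F)(F)F)cc1)[OH:1]`

`[CH3:4][OH:5].COC[C:2](c1ccc(F)cc1)=[O:1]>>[CH2:4]=[O:5].COC[C@H:2](c1ccc(F)cc1)[OH:1]`

Taken from left to right as drawn, the one reaction is an uncatalysed transfer of two hydrogens from an alcohol to a carbonyl group and so is the other.

The 4-(trifluoromethyl)phenyl member and the 4-fluorophenyl member have the same alcohol on the left-hand side: methanol, with H4 and two further hydrogens on its carbon C4 and with H5 on its oxygen O5. Beside methanol, each member has a ketone, whose carbonyl carbon C2 is double-bonded to O1 and carries a methoxymethyl chain and an aryl group. On the right-hand side of each member stand formaldehyde, made up of C4, O5 and two hydrogens, and a secondary alcohol in which C2 bears the hydroxyl oxygen O1. The right-hand side has two bonds that the left-hand side lacks, H4-C2 and H5-O1. Two bonds of the left-hand side are gone, H4-C4 and O5-H5. C4-O5 rises to a double bond, and C2-O1 drops to a single bond. The one group that is changed is the aryl group. The 4-(trifluoromethyl)phenyl member carries a 4-(trifluoromethyl)phenyl group and the 4-fluorophenyl member a 4-fluorophenyl group, and on each side this group is bonded directly to C2, an atom whose bonds change. The trifluoromethyl group and the fluorine atom, which tell the two aryl groups apart, stand further off, on the ring carbon para to the one bonded to C2.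

Gas phase and electronic energy are common to the four reaction energies; right-hand side less left-hand side, taken between the separate, relaxed molecules of the two sides: that is either member's reaction energy; the structures of reactants and products were optimised once, at B3LYP-D3(BJ)/def2-SVP, and both levels use them; two reaction energies within 1.0 kcal/mol of each other are too close to call; otherwise the more negative one is named as the lower.

For the reaction energy at M06-2X/def2-TZVP the calculation returns 6.2 kcal/mol for the 4-(trifluoromethyl)phenyl member and 8.0 kcal/mol for the 4-fluorophenyl member; the difference comes to 1.8 kcal/mol, and the lower value belongs to the 4-(trifluoromethyl)phenyl member.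

At ωB97M-V/def2-TZVP the 4-(trifluoromethyl)phenyl member shows a reaction energy of 5.9 kcal/mol, the 4-fluorophenyl member one of 7.8 kcal/mol; the difference comes to 1.9 kcal/mol, and the lower value belongs to the 4-(trifluoromethyl)phenyl member.

On paper, the 4-fluorophenyl member's reaction forwards and the 4-(trifluoromethyl)phenyl member's backwards add up to an exchange, whose energy is the 4-fluorophenyl member's reaction energy less the 4-(trifluoromethyl)phenyl member's.

From M06-2X/def2-TZVP to ωB97M-V/def2-TZVP, -0.3 kcal/mol is the shift of the 4-(trifluoromethyl)phenyl member's reaction energy and -0.2 kcal/mol that of the 4-fluorophenyl member's; that takes the difference from +1.8 kcal/mol to +1.9 kcal/mol: a change of 0.1 kcal/mol.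

For this class the count runs over 249 pairs, which draw on 225 reactions: a pair's difference changes by a median of 0.2 kcal/mol, against 0.2 kcal/mol for a reaction energy alone, both as sizes; in eight pairs out of ten the change is 0.4 kcal/mol or less; ranking is possible at M06-2X/def2-TZVP for 154 pairs: at ωB97M-V/def2-TZVP the ranking comes out the same in 150, opposite in none, too close to call in 4; this pair was itself counted.

On a further pair from this class, carry the difference at M06-2X/def2-TZVP over unchanged; eight times out of ten the difference at ωB97M-V/def2-TZVP lies within 0.4 kcal/mol of that; the lower member stays the lower in 150 of 154 pairs that can be ranked; for a single reaction energy the median shift, 0.2 kcal/mol, is not above the 0.2 kcal/mol by which a difference changes; the accuracy of either level is not what these counts test.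

This pair: a change of 0.1 kcal/mol in the difference, within the 0.4 kcal/mol that covers eight pairs in ten; the ranking is the same both times: the 4-(trifluoromethyl)phenyl member lies lower at M06-2X/def2-TZVP and at ωB97M-V/def2-TZVP.

How often such an estimate holds was counted on some computed cases of the class; for further cases it may hold less often.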